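Let us begin with the groups on the reacting atoms. We write one molecule as `C/[N:9]=[N+:5](\C)[N-:1]C(=O)C(F)(F)F`. Reading along its chain of three nitrogens, N1 carries the trifluoroacetyl group and the formal negative charge. N5 in the middle carries a methyl group and the formal positive charge. N9 at the other end carries a methyl group and a double bond to N5. We write the other molecule as `C[C:3]#[C:2]CC#N`. Here C3 and C2 are the two carbons of the triple bond. C3 carries a methyl group, and C2 carries the cyanomethyl group.

Each end of the nitrogen chain can meet each carbon of the triple bond, and that gives us a fork. On path 1 we draw `C/[N:9]=[N+:5](\C)[N-:1]C(=O)C(F)(F)F.C[C:3]#[C:2]CC#N>>C[N:9]1[N:5](C)[N:1](C(=O)C(F)(F)F)[C:2](CC#N)=[C:3]1C`. N9-C3 and N1-C2 form, and the product is `CC1=C(CC#N)N(C(=O)C(F)(F)F)N(C)N1C`. On path 2 we draw `C/[N:9]=[N+:5](\C)[N-:1]C(=O)C(F)(F)F.C[C:3]#[C:2]CC#N>>C[N:9]1[N:5](C)[N:1](C(=O)C(F)(F)F)[C:3](C)=[C:2]1CC#N`. N9-C2 and N1-C3 form, and the product is `C[C:3]1=[C:2](CC#N)[N:9](C)[N:5](C)[N:1]1C(=O)C(F)(F)F`. Each product has a five-membered ring of N1, N5, N9, C2 and C3, and N9-N5 drops to a single bond while C2-C3 drops from a triple to a double bond. The ring atoms are the same on the two paths. What we change is the neighbour: on path 1 the trifluoroacetyl nitrogen is bonded to the carbon with the cyanomethyl group, and on path 2 it is bonded to the carbon with the methyl group.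

What can be argued from the drawing alone? The forecaster reasoned that the trifluoroacetyl group would drain charge from N1. It reasoned, probably wrongly, that N9 would keep the larger share of the negative charge and would be the nucleophilic end; both are more likely true of N1. The forecaster thought that the cyano group would make C2 the electrophilic carbon of the triple bond, which is probably mistaken, as the group's inductive pull tends to leave the far carbon, C3, the electron-poor one. The forecaster thought that the methyl group on C3 would leave C3 the electron-rich one, which is probably mistaken too, as a methyl group tends to push π density to the far carbon, here C2. The forecaster argued that path 1 would bring the trifluoroacetyl and cyanomethyl groups, the two largest substituents, next to each other. The forecaster reasoned that these electronic and spatial arguments would reinforce each other. The forecaster expected that path 2 would have the lower barrier.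

Unless something else is named, an energy here is an electronic energy at ωB97M-V/def2-TZVP on geometries from B3LYP-D3(BJ)/def2-SVP in the gas phase, and a barrier is counted from the separated molecules. The blind forecast that path 2 would have the lower barrier does not hold: the barrier in electronic energy above the separated molecules at ωB97M-V/def2-TZVP//B3LYP-D3(BJ)/def2-SVP in the gas phase on path 1, 10.5 kcal/mol, and that on path 2, 11.5 kcal/mol, are about the same.

Bond orders are Wiberg bond orders in the IAO basis and charges are IAO charges, at B3LYP-D3(BJ)/def2-SVP. With these measures on the board, we walk along each path to its saddle point. At the saddle point of each path the reacting atoms form a ring of five atoms. The transition state is early in both paths. For the two new bonds on path 1 we read that N1-C2 and N9-C3 are about equally far along at the transition state of path 1. We swap the ends of the chain and put that question to path 2: N9-C2 and N1-C3 are about equally far along at the transition state of path 2.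

Each path now has its saddle point, and we set the two heights side by side. The barrier in electronic energy above the separated molecules at ωB97M-V/def2-TZVP//B3LYP-D3(BJ)/def2-SVP in the gas phase of path 2 and that of path 1 lie 1.0 kcal/mol apart, which counts as about the same. Path 1 and path 2 lie too close to name a winner.

Next we compare the two saddle points themselves. The two paths are about the same in the mean share of their change in bond order that the two forming bonds have made, the charge on N9, the charge on N1 and the synchronicity, all at the transition state. The two carbons of the former triple bond remain to be read. Path 1 shows a charge of -0.02 e on C3 at the transition state of path 1 and a charge of -0.03 e on C2. Path 2 shows a charge of -0.07 e on C2 at the transition state of path 2 and a charge of 0.02 e on C3.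

We move on to the two ring products, which differ in where the trifluoroacetyl group stands. The reaction energy in electronic energy between the separate, relaxed molecules of the two sides at ωB97M-V/def2-TZVP//B3LYP-D3(BJ)/def2-SVP in the gas phase on path 2, -62.8 kcal/mol, is higher than that on path 1, -63.9 kcal/mol. One comparison remains, back at the saddle points. The barrier in electronic energy above the separated molecules at B3LYP-D3(BJ)/def2-SVP in the gas phase on path 1, 3.9 kcal/mol, and that on path 2, 4.6 kcal/mol, are about the same.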